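Notes on this step, for later. To the forecaster, the two-carbon bridge was the first thing to look at. Drawn out, the step is `COC(=O)[C@:10]12[CH:1]=[CH:2][C@H:8]([CH2:5][CH2:6]1)[C:9](C#N)=[C:7]2C#N>>COC(=O)[c:10]1[cH:1][cH:2][cH:8][c:9](C#N)[c:7]1C#N.[CH2:5]=[CH2:6]`. The step drawn here, read from left to right, is a retro-Diels-Alder loss of an alkene from a bicyclooctadiene to an arene.

Reading the drawing before anything else. C10, C1, C2, C8, C9 and C7 make up a six-membered ring, and C5 and C6 form the two-carbon bridge across it. C10 is a bridgehead and carries the ester group. C8 is the other bridgehead and carries a hydrogen. C1 and C2 share one double bond of the reactant, C9 and C7 share the other, and C9 and C7 each carry a cyano group. Two bonds break, C10-C6 and C8-C5, and both of them tie the bridge to the ring. C5-C6 rises to a double bond in the small product.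

Now the forecaster's line of thought. The forecaster reasoned that the gain of a benzene ring would drive the step strongly. It argued that this pull should shift the transition state toward the reactant side. The breaking bonds would then need only a moderate stretch before the system was committed. The forecaster concluded that the transition state would be early.

On the two distances, the substituents were expected to set the difference. The forecaster reasoned that electron density or radical character developing at C10 would spread into the ester carbonyl and the dicyano alkene. C10-C6 should therefore break earlier and be the longer of the two at the transition state. The forecaster judged that C8 would offer less stabilization with only its hydrogen, C2 and C9 beside it, apart from the bridge. C8-C5 was expected to lag somewhat, and the forecaster settled on a figure for each distance.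

On the barrier, the stabilization of the new ring was expected to be gathering already at the transition state. The forecaster thought the cyano and ester groups on the emerging ring would loosen the bridgehead bonds further. It also assumed that losing a small molecule would bring a gain in entropy at the transition state. The forecaster inferred a free energy barrier from all of this.

Now the calculation, one item at a time, beginning with the saddle point itself. The optimised structure there has a single imaginary frequency of 530i cm-1, and the path has a single stage.

The ester-bearing bridgehead is the place to begin: the path opens with a C10-C6 distance of 1.58 Å at the reactant end of the path and arrives at a C10-C6 distance of 2.17 Å at the transition state. The forecast of 2.25 Å for C10-C6 came out 0.08 Å too long, which counts as a hit.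

The hydrogen-bearing bridgehead comes next: here the path opens with a C8-C5 distance of 1.57 Å at the reactant end of the path and arrives at a C8-C5 distance of 2.06 Å at the transition state. The forecast of 2.10 Å for C8-C5 came out 0.04 Å too long, which counts as a hit. Side by side, C8-C5 at the transition state, 2.06 Å, is shorter than C10-C6, 2.17 Å.

For the electronic side of the same geometry, a convention is needed: by bond order is meant the Wiberg bond order in the IAO basis, by charge the IAO charge, at B3LYP-D3(BJ)/def2-SVP. The two breaking bonds appear as C10-C6 with a bond order of 0.42 at the transition state and C8-C5 with a bond order of 0.49. On the ester side of the ring stand C10-C1 with a bond order of 1.19 and C10-C7 with a bond order of 1.15. On the hydrogen side stand C2-C8 with a bond order of 1.19 and C8-C9 with a bond order of 1.16. The two drawn double bonds of the ring appear as C1-C2 with a bond order of 1.68 and C9-C7 with a bond order of 1.48, and the bridge bond itself as C5-C6 with a bond order of 1.43.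

How far have the two breaking bonds come? C10-C6 has covered 55% of the way to its product bond order, and C8-C5 has covered 49% of the way to its product bond order. On average the two breaking bonds stand at 52% of their change in bond order. The blind forecast that the transition state would be early does not hold: the saddle point is central. C10-C6 makes up 40% of the stretching of the two breaking bonds in the imaginary mode, and C8-C5 makes up 60% of the stretching of the two breaking bonds in the imaginary mode.

Last come the energies. Energies are given in free energy (harmonic, 1 M) at ωB97X-D/def2-TZVP//B3LYP-D3(BJ)/def2-SVP in the gas phase, unless something else is named, and a barrier is counted from the minimum at the reactant end of the path. For the step as a whole, the calculation gives a reaction energy of -7.8 kcal/mol in free energy (harmonic, 1 M) between the minima at the two ends of the path at ωB97X-D/def2-TZVP//B3LYP-D3(BJ)/def2-SVP in the gas phase. The climb comes out as a barrier in free energy (harmonic, 1 M) above the minimum at the reactant end of the path at ωB97X-D/def2-TZVP//B3LYP-D3(BJ)/def2-SVP in the gas phase that comes to 32.7 kcal/mol. The blind forecast of 32.0 kcal/mol for the barrier in free energy (harmonic, 1 M) above the minimum at the reactant end of the path at ωB97X-D/def2-TZVP//B3LYP-D3(BJ)/def2-SVP in the gas phase came out 0.7 kcal/mol too low, which counts as a hit.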